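On the board we have `C1CN(CCN1C(C[CH2:10][c:4]1[c:1]([nH:8]c2ccc(cc21)C)-[c:9]1[c:2](ccc[cH:6]1)[Br:5])=O)c1c(OC)cccc1`. We begin at the benzene ring with its methoxy group, step onto the piperazine ring, cross the amide carbonyl and walk along the methylene chain to C4 of the five-membered ring of an indole, whose benzene half carries a methyl group. Next door sits C1, between C4 and N8, and from C1 the bond C1-C9 reaches out to the bromophenyl ring. That bond is our moving part, and the start and end are drawn alike. What happens here is the passage of two linked aromatic rings through one plane. We want numbers for this motion, and we take them from a calculation. Behind coordinates and energies stands a neural network potential named OrbMol v2. Now we sort the neighbours at each end of the moving bond. Around C1-C9, C2 bears a bromine, C6 bears a hydrogen, C4 bears a methylene carbon and N8 bears a hydrogen. In the flat form C4 lines up with C6, and N8 with C2. That sets the passage we follow on the board. The passage with C4 facing C2 was not computed.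

The forecaster picked this passage as the cheaper of the flat routes, reasoning that bromine then met only a small polar hydrogen and the bulky groups stayed on opposite sides. The forecaster still charged for the tight contact between bromine and H8, eased by the outward splay of the five-membered ring and a little attraction to the slightly positive hydrogen. The clash of H6 with the methylene on C4 looked real, though the chain could turn its carbon out of the plane and present only hydrogens. The forecaster also pictured the central bond stretching, the exocyclic angles opening and bromine bending a little out of plane, with recovered conjugation paying back a small part of the strain. The barrier was placed well below that of a six-membered analogue, on the grounds that the five-membered ring held its neighbours further apart. At the start, bromine and the chain on C4 were taken to push the ring well out of plane, with some conjugation keeping it short of perpendicular.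

Let us chalk up the geometry first, then the energies. The twist about C1-C9 reads 1° in the transition structure, against about 55° at the start and about 60° at the end. The torsion C4-C1-C9-C2 measures 178° at the transition state. At the start C1-C9 is 1.47 Å, at the transition state 1.48 Å, at the end 1.47 Å. At the start the angle C4-C1-C9 is 129°, at the transition state 130°, at the end 129°. Where C4 passes C6, H10···H6 closes to 1.83 Å at the transition state; where N8 passes C2, the nearest approach is H8···Br5 at 2.29 Å. Now we move to the energy column. Counting starts at the first minimum, with gas-phase electronic energy. We read off an 8.2 kcal/mol barrier. One starting conformer stands behind the barrier. The same profile gives 6.7 kcal/mol for the reverse step. Counted from the start, the final form is 1.5 kcal/mol higher. The potential imitates ωB97M-V in def2-TZVPD. Now we hold the forecast against these numbers. On the barrier the forecaster gave 10.5 kcal/mol, which is 2.3 kcal/mol too high. The guess for the twist at the start, 61°, lay about 6° too wide.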